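`C[N+:9](=[CH2:2])[N-:4]C(=O)C(F)(F)F.c1cc([C:3]#[CH:7])ccn1`

Which bonds at C2, N4, C3 and C7 have to be made, and which have to give up a bond, is read from the labelled reaction: `C[N+:9](=[CH2:2])[N-:4]C(=O)C(F)(F)F.c1cc([C:3]#[CH:7])ccn1>>C[N:9]1[CH2:2][CH:7]=[C:3](c2ccncc2)[N:4]1C(=O)C(F)(F)F`. As drawn, from left to right, this step is a 1,3-dipolar cycloaddition of an azomethine imine to an alkyne.

The azomethine imine `C[N+:9](=[CH2:2])[N-:4]C(=O)C(F)(F)F` holds an open chain of three atoms, C2, N9 and N4. C2 is a methylene end, joined by a double bond to N9. N9 carries a methyl group and the formal positive charge. N4, singly bonded to N9, carries the formal negative charge and an acyl group: a carbonyl carbon that bears a trifluoromethyl group. The alkyne `c1cc([C:3]#[CH:7])ccn1` is a pyridine ring with an ethynyl group on the ring carbon opposite the ring nitrogen. C3 is the alkyne carbon attached to that ring; C7 is the other alkyne carbon and bears a hydrogen. The product `C[N:9]1[CH2:2][CH:7]=[C:3](c2ccncc2)[N:4]1C(=O)C(F)(F)F` has a five-membered ring of N9, C2, C7, C3 and N4, in which the two nitrogens are neighbours. Two bonds form: C2-C7 joins the methylene end to the hydrogen-bearing alkyne carbon, and N4-C3 joins the acylated nitrogen to the carbon that carries the pyridine ring. C2-N9 drops to a single bond. C7-C3, triple in the alkyne, is a double bond in the ring. Neither N9 nor N4 carries a formal charge in the product.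

A reaction energy is the difference between the separate, relaxed molecules of the two sides; all energies are electronic energies in the gas phase; the geometries come from B3LYP-D3(BJ)/def2-SVP and stay the same at both levels. At B3LYP-D3(BJ)/def2-SVP this step's reaction energy is -59.8 kcal/mol; at ωB97M-V/def2-TZVP it is -58.5 kcal/mol: a shift of +1.3 kcal/mol. For this class (137 counted steps), the shift has its median at +1.7 kcal/mol; +0.7 kcal/mol to +2.8 kcal/mol holds eight of ten; this step, one of those counted, lies inside that span. As to a further step of the class, the class's rule gives its reaction energy at ωB97M-V/def2-TZVP as the one at B3LYP-D3(BJ)/def2-SVP plus 1.7 kcal/mol; the margin is 1.1 kcal/mol (how far the span above reaches from its median); such a margin covers the move from one level to the other and says nothing of the error left at the second. This step by the rule: -59.8 kcal/mol plus 1.7 kcal/mol comes to -58.1 kcal/mol, where ωB97M-V/def2-TZVP gives -58.5 kcal/mol; 0.4 kcal/mol apart, inside the margin.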